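`COc1ccccc1[CH2:6][CH2:9][S@@:1](C)=[O:2]`

H6-O2, H6-C6 and C9-S1 are the bonds to keep your eye on as you read this reaction from left to right: `COc1ccccc1[CH2:6][CH2:9][S@@:1](C)=[O:2]>>COc1ccccc1[CH:6]=[CH2:9].C[S:1][OH:2]`. What do you have on the left? You have one molecule, `COc1ccccc1CC[S@@](C)=O`: a benzene ring carrying a methoxy group and, on the neighbouring ring carbon, a two-carbon chain that ends at sulfur. And on the right? You have two molecules, `C=Cc1ccccc1OC` and `CSO`. The step drawn here, read from left to right, is a sulfoxide syn elimination.

Now take the changes one at a time. H6-O2 forms. H6-C6 breaks. C9-S1 breaks. That is one new bond and two lost ones, and C6-C9 rises to a double bond while S1-O2 drops to a single bond.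

Where does H6 start? It starts on C6, the chain carbon bonded directly to the benzene ring. C6 holds a second hydrogen as well, and that one stays where it is. The ring stays on C6 too, with its methoxy group on the adjacent ring carbon. None of the atoms of that methoxy group appears among the bonds that change.

What sits on C9? C9 is a methylene group between C6 and S1, and it keeps both of its hydrogens. On the right it is the terminal carbon of the vinyl group, and C6 is the carbon of that group attached to the ring.

And what does S1 carry? On the left, S1 bears C9, a methyl group and O2, with O2 drawn doubly bonded to sulfur. S1 is a stereocentre as drawn. On the right, S1 has lost C9 and keeps the methyl group and O2, and that molecule has no stereocentre. O2 now carries the former H6, so the hydrogen taken from C6 ends up on the oxygen of the sulfur fragment.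

You can therefore read the two products straight off the reactant: the aryl-bearing alkene comes from the carbon chain, and the small molecule comes from the sulfur end plus H6.

Energies are electronic, at B3LYP-D3(BJ)/def2-SVP in the gas phase, counted from the minimum at the reactant end of the path; how far a bond has come means the share made of its change in Wiberg bond order between the path's two ends. 22.3 kcal/mol up to the saddle point, -3.8 kcal/mol from end to end of the path. The saddle point has H6-O2 at 1.28 Å (bond order 0.42), H6-C6 at 1.34 Å (bond order 0.45) and C9-S1 at 2.34 Å (bond order 0.46). At the saddle point the three forming and breaking bonds have come 49% of their way on the mean; its class, 34 steps computed alike, has a median of 50%, with eight of ten from 49% to 52%: this step lies at the lower edge of that span, within a point of its end. Halved at the median of their reaction energies, +1.1 kcal/mol, these steps show a median of 50% at the saddle points of the half with the lower reaction energies and of 51% in the other half: within a point of each other: in this class the two halves do not part; this step is of the half with the lower reaction energies. From class to class: of the 116 classes computed alike, the third whose median reaction energies are the most downhill (-107.7 kcal/mol to -31.9 kcal/mol) has its classes' saddle points at a median of 27%, the middle third 40%, the third at the uphill end (-6.0 kcal/mol to +37.8 kcal/mol) 51%; this step's class, at +1.1 kcal/mol, is of the last third; for related steps textbooks know this direction, the more downhill the earlier the saddle point, as the Hammond postulate. On a next step of this step's class allow for 2 points to either side of the class's median: eight of ten or more of its steps lie within that. Oxidised sulfur needs a larger basis than def2-SVP. On the same geometries the more reliable ωB97M-V/def2-TZVP gives this step a barrier of 33.2 kcal/mol and a reaction energy of +6.9 kcal/mol. In electronic energy the step is therefore uphill, not downhill. At ωB97M-V/def2-TZVP the median reaction energy for this step's class would be about +10 kcal/mol in place of +1.1 kcal/mol.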